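`CC(C)(C)O[C:2]1=[C:9](C)[CH2:5][N:7]=[N:6][CH2:1]1`

The bonds in question are C1-N6 and C5-N7, the two that tie the nitrogen pair to carbon in `CC(C)(C)O[C:2]1=[C:9](C)[CH2:5][N:7]=[N:6][CH2:1]1>>CC(C)(C)O[C:2]([C:9](C)=[CH2:5])=[CH2:1].[N:6]#[N:7]`. As drawn, from left to right, this step is a retro-Diels-Alder loss of dinitrogen from a 3,6-dihydropyridazine to a diene. The reactant is a six-membered ring of four carbon atoms and two adjacent nitrogen atoms. Its nitrogen atoms, N6 and N7, are joined by a double bond and carry no hydrogen. N6 is bonded to C1 and N7 to C5, and each of these two carbons is a methylene group. The remaining two ring atoms, C2 and C9, are joined by a double bond, with C2 bonded to C1 and C9 bonded to C5. C2 bears the oxygen of a tert-butoxy group, and C9 bears a methyl group. The product side holds two separate molecules. One is dinitrogen, in which N7-N6 rises to a triple bond. The other is an open-chain diene with the carbon sequence C1, C2, C9, C5. In it, C1-C2 and C9-C5 each rise to a double bond, and C2-C9 drops to a single bond. C1-N6 and C5-N7 are gone. Each new multiple bond lies between atoms already bonded in the reactant. One set of geometries, optimised at B3LYP-D3(BJ)/def2-SVP, serves both levels; the energies are electronic, in the gas phase; reaction energies are differences between the separate, relaxed molecules of the two sides. This step's reaction energy is -36.8 kcal/mol at M06-2X/def2-TZVP and -35.9 kcal/mol at ωB97M-V/def2-TZVP: the reaction energy shifts by +0.9 kcal/mol. Within the class, over 345 counted steps, shifts run from +0.6 kcal/mol to +1.8 kcal/mol in eight cases of ten, with a median of +1.1 kcal/mol; this step is among those counted and lies inside that span. For a further step of this class, the reaction energy at ωB97M-V/def2-TZVP is estimated as the one at M06-2X/def2-TZVP plus 1.1 kcal/mol, allowing 0.7 kcal/mol, as far as that span reaches from the median; the margin tells how well the one level can stand in for the other in this class, not how accurate either is. Applied to this step, the rule turns -36.8 kcal/mol into -35.7 kcal/mol (plus 1.1 kcal/mol), where ωB97M-V/def2-TZVP gives -35.9 kcal/mol, a gap of 0.2 kcal/mol, inside the margin.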